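The forecaster's first thought on seeing `C([C@@H](C)c1c(cc2c(c1)occ2C)C)C[CH:10]=[O:6].[CH:2]1COCC[C:8]=1[N:11]1[C@@H](CCC1)[C:3]([OH:1])=O>>c1(coc2c1cc(c(c2)[C@@H](CC[C@H:10]([OH:6])[C@@H:2]1/[C:8](CCOC1)=[N+:11]1\[C@H]([C:3]([O-:1])=O)CCC1)C)C)C` was of an acid that would hand over its proton while a new carbon-carbon bond would form. As drawn, the step is an addition of a proline enamine to an aldehyde.

What can be read off the drawing alone? In the reactants C10 carries the aldehyde oxygen O6, C2 is doubly bonded to C8, C8 bears N11, and H1 is bonded to O1 of the acid. In the product C10-C2 is a new bond, C8-C2 and C10-O6 have dropped from double to single bonds, the former H1 is bonded to O6, N11 is doubly bonded to C8 and bears a positive charge, and O1 bears a negative one. Three things have to be known beyond that: how high the barrier is, and how long C10-C2 and O6-H1 are at the saddle point.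

The forecaster reasoned that a separated alkoxide and iminium pair would be very unfavourable, so the proton would have to move with the new bond. It reasoned that the acid would activate the carbonyl group from the beginning, and that this would ease the climb. Against that it expected a cost for twisting the enamine into alignment and for separating charge. The forecaster thought the ring oxygen would make the enamine somewhat less nucleophilic. For the lengths, the forecaster reasoned that the product charges would not be strongly stabilised, so the transition state should lie fairly late. The new carbon-carbon bond should then be well formed but long. The forecaster judged that the alkoxide would be much more basic than the carboxylate, and that transfer of the proton should be well advanced.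

So how high is the climb? The neural network potential OrbMol v2 supplied energies and coordinates. Values are gas-phase electronic energy, counted from the two partners' complex, where nothing else is named. The calculation arrives at a barrier that comes to 13.6 kcal/mol. The blind guess of 12.0 kcal/mol for the barrier ended up 1.6 kcal/mol too low. The step as a whole comes with a -1.6 kcal/mol reaction energy from one end of the path to the other. The barrier comes from a single starting conformer.

What of the new carbon-carbon bond? The product has C10-C2 measuring 1.58 Å at the product end of the path, and the saddle point has a C10-C2 length of 2.00 Å at the saddle point. The forecast of 1.95 Å for C10-C2 ended up 0.05 Å too short.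

How far have the neighbouring bonds changed? GFN2-xTB yielded the Wiberg bond orders. The saddle point shows C10-C2 with a bond order of 0.42 in the transition state, beside C8-C2 with a bond order of 1.35 and N11-C8 with a bond order of 1.36. At the two oxygen-bearing carbons the computed structure shows C10-O6 with a bond order of 1.44 and O1-C3 with a bond order of 1.28.

Which oxygen holds the proton? Its two contacts at the transition state carry H1-O1 with a bond order of 0.60 and O6-H1 with a bond order of 0.23. The reactant side has H1-O1 of length 0.98 Å at the path's reactant end, and the saddle point has H1-O1 at 1.07 Å at the saddle. The product side has an O6-H1 length of 1.00 Å at the product end, and the saddle point has O6-H1 measuring 1.38 Å in the transition structure. The forecast of 1.25 Å for O6-H1 turned out 0.13 Å too short. The potential aims to copy ωB97M-V/def2-TZVPD. A correction fitted to DFT on related steps lowered the energy of the saddle point by three tenths of a kcal/mol.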